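I have one drawing in front of me: `O=[N+]([O-])[C@@H]1[C@@H](C2CC2)[C@@H:2]2[CH:7]=[N:5][C@H:1]1[N:8]=[N:4]2>>O=[N+]([O-])[C@@H]1[C@@H](C2CC2)[CH:2]=[CH:7][N:5]=[CH:1]1.[N:4]#[N:8]`.

The forecaster thought both carbon-nitrogen bonds of the two-nitrogen bridge would go in one event. I check that against the drawing before going on. C1 and C2 are the bridgeheads. Three bridges of two atoms each join them. One bridge is N8 and N4, linked by a double bond. Another is C7 and N5, also linked by a double bond. The third is a pair of saturated carbons. One of them bears the nitro group and is bonded to C1. The other bears the cyclopropyl group and is bonded to C2. Two bonds break: C2-N4 and N8-C1. N4 and N8 leave as dinitrogen, `[N:4]#[N:8]`. What stays behind is a six-membered ring, `O=[N+]([O-])[C@H]1[CH:1]=[N:5][CH:7]=[CH:2][C@@H]1C1CC1`. In that ring C2-C7 rises to a double bond. C1-N5 rises to a double bond as well. N5-C7 drops to a single bond. N4-N8 ends as the triple bond of the departing molecule. That settles the drawing.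

As drawn, from left to right, this step is a retro-Diels-Alder loss of dinitrogen from the bicyclic adduct of an azine and an alkene.

Back to the forecast. The forecaster reasoned that dinitrogen would be an exceptionally stable fragment to lose. It reasoned that the step would therefore be strongly downhill. The forecaster concluded that the transition state should come early. The ring should still look bicyclic there. Next came the barrier. The forecaster argued that the barrier would be set by the need to start breaking two sigma bonds before the new pi bonds had formed. The forecaster reasoned that the carbons bearing the nitro and cyclopropyl groups would stay saturated in the new ring. It inferred that no extra stabilization would come from that ring, and that the barrier would stay clear of very low values. Then the lengths. The forecaster thought the nitro group next to C1 would weaken N8-C1 and make it more willing to stretch. It thought the cyclopropyl group beside C2 would have little effect. The forecaster expected N8-C1 to end a bit longer than C2-N4 at the transition state.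

Now I leave the forecast and go to the optimised structures. I take one breaking bond at a time, and I start on the cyclopropyl side. Here the calculation has C2-N4 measuring 1.51 Å at the reactant end of the path and C2-N4 measuring 1.84 Å at the transition state. The forecast of 2.05 Å for C2-N4 proved 0.21 Å too long. I cross to the nitro side. In the optimised structures I read N8-C1 measuring 1.51 Å at the reactant end of the path and N8-C1 measuring 1.82 Å at the transition state. The forecast of 2.15 Å for N8-C1 proved 0.33 Å too long.

Lengths alone do not tell me how much bonding remains, so I turn to bond orders. The bond orders are of Wiberg's kind, in the IAO basis and the charges are IAO charges, at B3LYP-D3(BJ)/def2-SVP. The two breaking bonds stand at C2-N4 with a bond order of 0.57 at the transition state and N8-C1 with a bond order of 0.57. In the ring I find C2-C7 with a bond order of 1.24 and C1-N5 with a bond order of 1.28. Next comes N5-C7 with a bond order of 1.59. The departing fragment has N4-N8 with a bond order of 2.34.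

How far has each breaking bond come? C2-N4 has covered 39% of the way to its product bond order. N8-C1 has covered 38% of the way to its product bond order. The two breaking bonds have made 38% of their change in bond order on average. The blind forecast that the transition state would be early holds: the transition state is early.

And the course of the path? Along the path the bonds change in one stage, and along the path C2-N4 and N8-C1 change together.

I still want the charges on the four atoms of the breaking bonds, each at both ends of my comparison. I begin at the bridgehead on the cyclopropyl side, with C2 with a charge of -0.09 e at the reactant end of the path and C2 with a charge of -0.10 e at the transition state. Its partner across the breaking bond shows N4 with a charge of -0.09 e at the reactant end of the path and N4 with a charge of -0.06 e at the transition state. The other bridge nitrogen shows N8 with a charge of -0.11 e at the reactant end of the path and N8 with a charge of -0.07 e at the transition state. Its bridgehead partner shows C1 with a charge of 0.04 e at the reactant end of the path and C1 with a charge of 0.03 e at the transition state.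

Only the energies remain. What follows is electronic energy at ωB97M-V/def2-TZVP on geometries from B3LYP-D3(BJ)/def2-SVP in the gas phase, with each barrier counted from the reactant at its lowest located minimum, wherever nothing else is named. For the whole step the calculation has a reaction energy of -33.7 kcal/mol at ωB97M-V/def2-TZVP//B3LYP-D3(BJ)/def2-SVP in the gas phase, in electronic energy, between the separate, relaxed molecules of the two sides. Then the height of the climb. The barrier in electronic energy above the reactant at its lowest located minimum in the gas phase, always with the saddle point and the minima on both sides as optimised at B3LYP-D3(BJ)/def2-SVP, comes to 7.3 kcal/mol at B3LYP-D3(BJ)/def2-SVP, 6.9 kcal/mol at B3LYP/6-31G(d), 7.2 kcal/mol at B3LYP-D3(BJ)/6-31G(d), 11.4 kcal/mol at ωB97X-D/6-311+G(d,p) and 11.0 kcal/mol at ωB97M-V/def2-TZVP. The blind forecast of 31.0 kcal/mol for the barrier in electronic energy above the reactant at its lowest located minimum at ωB97M-V/def2-TZVP//B3LYP-D3(BJ)/def2-SVP in the gas phase proved 20.0 kcal/mol too high.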